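Notes to self, for when I forget how many numbers one saddle point can carry. The step as drawn: `CC[C:7]#[N+:8][CH2-:3].COc1ccc([C:5]#[CH:9])cc1>>CC[C:7]1=[N:8][CH2:3][CH:9]=[C:5]1c1ccc(OC)cc1`. On the left partner, C7 carries the ethyl group and is triply bonded to N8, which has a formal plus charge. N8 in turn holds C3, a methylene end with a formal minus charge. On the right partner, C5 carries the para-methoxyphenyl ring, and C9 is the terminal alkyne carbon with its one hydrogen.

Two bonds form, C7-C5 and C3-C9. C5-C9 and C7-N8 are drawn triple on the left and double on the right. The product has a five-membered ring holding one nitrogen.

The step drawn here, read from left to right, is a 1,3-dipolar cycloaddition of a nitrile ylide to an alkyne.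

The forecaster reasoned that C3 would donate into the alkyne. It expected the para-methoxy group to raise the barrier slightly. The forecaster reasoned that the ylide would bend easily, so the distortion cost should stay small. The forecaster reasoned that two strong sigma bonds would replace one alkyne pi bond and the weak ylide pi system. It expected a strongly exothermic step on those terms.

So how high is the climb? Unless something else is named, an energy here is an electronic energy at ωB97M-V/def2-TZVP on geometries from B3LYP-D3(BJ)/def2-SVP in the gas phase and a barrier is counted from the separated molecules. For this saddle point the calculation gives a barrier of 7.9 kcal/mol above the separated molecules, in electronic energy at ωB97M-V/def2-TZVP//B3LYP-D3(BJ)/def2-SVP in the gas phase. The blind forecast of 9.0 kcal/mol for the barrier in electronic energy above the separated molecules at ωB97M-V/def2-TZVP//B3LYP-D3(BJ)/def2-SVP in the gas phase turned out 1.1 kcal/mol too high, which counts as a hit.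

Now the kinds of energy, one at a time. Zero-point energy brings a barrier of 8.3 kcal/mol above the separated molecules, in electronic energy with zero-point energy at ωB97M-V/def2-TZVP//B3LYP-D3(BJ)/def2-SVP in the gas phase. At B3LYP-D3(BJ)/def2-SVP in the gas phase, electronic energy with zero-point energy in place of electronic energy moves the barrier, counted from the separated molecules, by 0.4 kcal/mol: the two values count as about the same.

The next quantity is the heat taken up at constant pressure in going from the separated molecules to the saddle point. Here the step has a barrier of 8.2 kcal/mol above the separated molecules, in enthalpy at ωB97M-V/def2-TZVP//B3LYP-D3(BJ)/def2-SVP in the gas phase. At B3LYP-D3(BJ)/def2-SVP in the gas phase, enthalpy in place of electronic energy moves the barrier, counted from the separated molecules, by 0.3 kcal/mol: the two values count as about the same.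

Free energy is the next stop, with a barrier of 19.1 kcal/mol above the separated molecules, in free energy (harmonic, 1 atm) at ωB97M-V/def2-TZVP//B3LYP-D3(BJ)/def2-SVP in the gas phase. At B3LYP-D3(BJ)/def2-SVP in the gas phase, free energy (harmonic, 1 atm) in place of electronic energy raises the barrier, counted from the separated molecules, by 11.2 kcal/mol. The low-mode treatment brings a barrier of 21.0 kcal/mol above the separated molecules, in free energy (low modes after Grimme, 1 atm) at ωB97M-V/def2-TZVP//B3LYP-D3(BJ)/def2-SVP in the gas phase. The standard state is the last knob, and it leaves a barrier of 17.2 kcal/mol above the separated molecules, in free energy (harmonic, 1 M) at ωB97M-V/def2-TZVP//B3LYP-D3(BJ)/def2-SVP in the gas phase. With both knobs turned, the step shows a barrier of 19.1 kcal/mol above the separated molecules, in free energy (low modes after Grimme, 1 M) at ωB97M-V/def2-TZVP//B3LYP-D3(BJ)/def2-SVP in the gas phase.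

Then the method, on unchanged geometries. Level after level on the same structures (the saddle point and the minima on both sides, from B3LYP-D3(BJ)/def2-SVP), the barrier in electronic energy above the separated molecules in the gas phase reads 5.2 kcal/mol at B3LYP-D3(BJ)/def2-SVP, 10.9 kcal/mol at B3LYP/6-31G(d), 6.8 kcal/mol at B3LYP-D3(BJ)/def2-TZVP, 6.4 kcal/mol at M06-2X/6-31G(d) and 7.9 kcal/mol at ωB97M-V/def2-TZVP. Taken one at a time, in electronic energy in the gas phase, the change from B3LYP-D3(BJ)/def2-SVP to B3LYP/6-31G(d)//B3LYP-D3(BJ)/def2-SVP raises the barrier, counted from the separated molecules, by 5.7 kcal/mol. For the triple-zeta basis, in electronic energy in the gas phase, the change from B3LYP-D3(BJ)/def2-SVP to B3LYP-D3(BJ)/def2-TZVP//B3LYP-D3(BJ)/def2-SVP raises the barrier, counted from the separated molecules, by 1.6 kcal/mol. The last comparison: in electronic energy in the gas phase, the change from B3LYP-D3(BJ)/def2-SVP to M06-2X/6-31G(d)//B3LYP-D3(BJ)/def2-SVP raises the barrier, counted from the separated molecules, by 1.2 kcal/mol.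

Where does the step lead? The path ends with a reaction energy that comes to -90.0 kcal/mol between the minima at the two ends of the path, in electronic energy at ωB97M-V/def2-TZVP//B3LYP-D3(BJ)/def2-SVP in the gas phase. The geometry's own method has a reaction energy that comes to -84.8 kcal/mol between the minima at the two ends of the path, in electronic energy at B3LYP-D3(BJ)/def2-SVP in the gas phase. The two sides show a reaction energy that comes to -95.5 kcal/mol between the separate, relaxed molecules of the two sides, in electronic energy at ωB97M-V/def2-TZVP//B3LYP-D3(BJ)/def2-SVP in the gas phase. The blind forecast of -70.0 kcal/mol for the reaction energy in electronic energy between the separate, relaxed molecules of the two sides at ωB97M-V/def2-TZVP//B3LYP-D3(BJ)/def2-SVP in the gas phase turned out 25.5 kcal/mol too high.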